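Which bonds change in `[F:9][C:7][F:6].CC(C)(CC#N)[C:1]#[CH:2]>>CC(C)(CC#N)[C:1]1=[CH:2][C@@:7]1([F:9])[F:6]`, and how far does its barrier depend on the calculation?

Two bonds have to be made, C7-C2 and C7-C1, and both go to the same atom, C7. As drawn, from left to right, this step is an addition of a singlet carbene to an alkyne (a cyclopropene forms). The carbene is `[F:9][C:7][F:6]`: its carbon C7 bears two fluorine atoms, F9 and F6, and nothing else. The alkyne is `[CH:2]#[C:1]C(C)(C)CC#N`. Its triple bond joins C2, the terminal carbon with its one hydrogen, to C1, the inner carbon. C1 is attached to a quaternary carbon that carries two methyl groups and a methylene group, and that methylene group bears the cyano group. The product is `CC(C)(CC#N)[C:1]1=[CH:2][C:7]1([F:9])[F:6]`. New in it is a three-membered ring of C1, C2 and C7, in which the triple bond of the alkyne, C2-C1, now stands as a double bond. C7 is now a ring carbon bearing F9 and F6, C2 a ring carbon bearing its hydrogen, and C1 a ring carbon bearing the quaternary carbon.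

Counted from the separated molecules: electronic energies, gas phase, geometries from B3LYP-D3(BJ)/def2-SVP throughout. Between M06-2X/def2-TZVP and ωB97M-V/def2-TZVP this step's barrier moves by +1.9 kcal/mol: from 9.5 kcal/mol to 11.4 kcal/mol. In its class, 82 steps computed alike, the same change comes to +1.6 kcal/mol in the median and to between +1.0 kcal/mol and +1.9 kcal/mol in eight of ten: this step lies at the upper edge of that span. Take the barrier at M06-2X/def2-TZVP of a next step computed alike and add the median of its class; the barrier at ωB97M-V/def2-TZVP should lie within 0.6 kcal/mol of that: of the steps counted, eight of ten or more bear that out. This step itself: 9.5 kcal/mol at M06-2X/def2-TZVP against 11.4 kcal/mol at ωB97M-V/def2-TZVP, 1.9 kcal/mol apart; with the median added 11.1 kcal/mol, 0.3 kcal/mol apart: within the allowance. The 82 steps counted include this step.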